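`C/[CH:8]=[CH:1]/[CH:9]=[CH2:2].FC[CH:7]=[O:3]`

The forecaster thought of the carbonyl carbon C7 as the electrophilic site on seeing `C/[CH:8]=[CH:1]/[CH:9]=[CH2:2].FC[CH:7]=[O:3]>>C[C@H:8]1[CH:1]=[CH:9][CH2:2][C@H:7](CF)[O:3]1`. The step drawn here, read from left to right, is a hetero-Diels-Alder reaction of a diene with a heterodienophile. Partner A is `[CH2:2]=[CH:9]/[CH:1]=[CH:8]/C`, which bears C1, C2, C8 and C9, and partner B is `[O:3]=[CH:7]CF`, which bears O3 and C7. Reading the drawing as any chemist would, two bonds form, C2-C7 and C8-O3, so a ring of six atoms closes. In that ring C9-C1 rises to a double bond, C2-C9 and C1-C8 each drop to a single bond, and C7-O3 drops to a single bond as well. The methyl group stays on C8 and the fluoromethyl group stays on C7.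

The forecaster reasoned that the fluoromethyl group would activate the aldehyde only mildly. It reasoned that a thermal reaction with no Lewis acid and no strongly electron-poor partner would not go easily. The forecaster moved from there to a figure for the barrier. On the bonds, the forecaster expected C2-C7 to be the more developed one, since it would reach for the electrophilic carbon. The forecaster expected C8-O3 to stay the longer contact. It reasoned that oxygen would be the less polarizable end and that the methyl group on C8 would stand in the way. The forecaster reasoned that both bonds would still be fairly long at the transition state and that the shift of the double bonds would be only partly done. It also assumed that the reaction would release no great amount of energy. The forecaster concluded that the transition state would sit in the middle of the path.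

For anyone planning this step, three questions now go to the calculation: how long the new bonds are at the top of the climb, how far they have come, and what the climb costs. The reacting atoms form a ring of six atoms in this exo transition state. The calculation locates a saddle point with a single imaginary frequency of 514i cm-1, and the path runs in one stage.

The carbon-carbon contact comes out as a C2-C7 distance of 2.01 Å at the transition state. The forecast of 2.02 Å for C2-C7 proved 0.01 Å too long, which counts as a hit. Across from it, the optimised structure has a C8-O3 distance of 2.11 Å; the forecast of 2.50 Å for C8-O3 proved 0.39 Å too long. The finished ring has a C2-C7 distance of 1.53 Å at the product end of the path and a C8-O3 distance of 1.42 Å.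

The charges are IAO charges and the bond orders are of Wiberg's kind, in the IAO basis, at B3LYP-D3(BJ)/def2-SVP. Along the carbon chain of partner A, the saddle point has a bond order of 1.42 for C9-C1 at the transition state, a bond order of 1.40 for C2-C9 and a bond order of 1.46 for C1-C8. The carbonyl of partner B stands at a bond order of 1.44 for C7-O3. The two new bonds show a bond order of 0.48 for C2-C7 and a bond order of 0.30 for C8-O3. C2-C7 has covered 48% of the way to its product bond order, while C8-O3 has covered 31% of the way to its product bond order. The two forming bonds have made 39% of their change in bond order on average. The blind forecast that the transition state would be central does not hold: this is an early transition state. C2-C7 is further along than C8-O3 at the transition state. The motion across the saddle point tells the same bonds apart: C2-C7 makes up 75% of the stretching of the two forming bonds in the imaginary mode, and C8-O3 makes up 25% of the stretching of the two forming bonds in the imaginary mode.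

That leaves the cost. Energies are given in enthalpy at ωB97M-V/def2-TZVP//B3LYP-D3(BJ)/def2-SVP in the gas phase and a barrier is counted from the separated molecules, unless something else is named. As for bending the two partners into shape, the 24.3 kcal/mol of electronic energy to distort partner A, the 14.8 kcal/mol of electronic energy to distort partner B and the electronic interaction energy of -24.1 kcal/mol between them add up to the barrier of 15.0 kcal/mol in electronic energy above the separated molecules at B3LYP-D3(BJ)/def2-SVP in the gas phase. Over the whole step, from the open chain and the aldehyde to the ring, the calculation has a reaction energy of -25.9 kcal/mol at ωB97M-V/def2-TZVP//B3LYP-D3(BJ)/def2-SVP in the gas phase, in enthalpy, between the separate, relaxed molecules of the two sides. For the climb itself it gives a barrier of 22.0 kcal/mol at ωB97M-V/def2-TZVP//B3LYP-D3(BJ)/def2-SVP in the gas phase, in enthalpy, above the separated molecules. The blind forecast of 27.0 kcal/mol for the barrier in enthalpy above the separated molecules at ωB97M-V/def2-TZVP//B3LYP-D3(BJ)/def2-SVP in the gas phase proved 5.0 kcal/mol too high.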